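`CC[C:1]#[N+:6][CH2-:9].C/[CH:8]=[N:4]/C`

Student: How high is the barrier when this nitrile ylide adds to this imine, and what margin do I keep on a further step of the class?

Tutor: An ethyl group sits on C1, a methyl group on C8 and another methyl group on N4, in the reaction as drawn: `CC[C:1]#[N+:6][CH2-:9].C/[CH:8]=[N:4]/C>>CC[C:1]1=[N:6][CH2:9][N:4](C)[C@@H:8]1C`. The step drawn here, read from left to right, is a 1,3-dipolar cycloaddition of a nitrile ylide to an imine. In the ylide, C1 is triple-bonded to N6, which carries a formal positive charge, and N6 is bonded to C9, a methylene carbon with a formal negative charge. The imine has a double bond between C8 and N4, and C8 bears one hydrogen. Two bonds form: C1-C8 joins the ethyl-bearing carbon of the ylide to the imine carbon, and C9-N4 joins the methylene end to the imine nitrogen. C8-N4 drops to a single bond. New in the product is an uncharged five-membered ring of C1, N6, C9, N4 and C8, with C1 now doubly bonded to N6 and C8 drawn as a stereocentre.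

In this class two molecules meet at the saddle point; its barriers here are measured from the separated molecules, at B3LYP-D3(BJ)/def2-SVP, on that level's own geometries and harmonic frequencies, each gas ideal at 1 atm, 298.15 K. To the electronic barrier are added the changes in zero-point energy and thermal enthalpy and the entropy term, which is minus the temperature times the change in entropy. In free energy the barrier of this step reads 18.0 kcal/mol, in electronic energy 4.5 kcal/mol: they differ by the correction, +13.5 kcal/mol. Two molecules become one unit at the saddle point, so free motion turns into vibration: the entropy term alone comes to +12.7 kcal/mol. Four in five of 30 counted steps of the class show a correction from +12.9 kcal/mol to +14.8 kcal/mol, median +13.4 kcal/mol; this step's correction lies inside that range. Adding 13.4 kcal/mol to the electronic barrier of each of these steps gave the one in free energy to within 1.4 kcal/mol in at least four cases in five: the margin to keep. Applied here the rule yields 17.9 kcal/mol, the calculation 18.0 kcal/mol; that leaves 0.1 kcal/mol, which is inside the margin.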